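What can be read off the drawing alone? The pentafluorophenyl member, `C[C:1]1=[C:2](c2c(F)c(F)c(F)c(F)c2F)[CH2:3][O:8][S@:5](=O)[CH2:7]1`, is a six-membered ring of C1, C2, C3, O8, S5 and C7. C1 carries a methyl group and C2 carries the aryl ring, while C3 and C7 are methylene carbons bound to O8 and S5. The other member, `C[C:1]1=[C:2](c2ccc(C(F)(F)F)cc2)[CH2:3][O:8][S@@:5](=O)[CH2:7]1`, has a 4-(trifluoromethyl)phenyl group on C2 in place of the pentafluorophenyl group.

Which bonds have to change? The step as drawn is `C[C:1]1=[C:2](c2c(F)c(F)c(F)c(F)c2F)[CH2:3][O:8][S@:5](=O)[CH2:7]1>>C[C:1]([C:2](c1c(F)c(F)c(F)c(F)c1F)=[CH2:3])=[CH2:7].O=[S:5]=[O:8]`. C7-S5 and C3-O8 break, and sulfur dioxide leaves. C1-C2 drops to a single bond, while C7-C1, C2-C3 and S5-O8 rise to double bonds. The varied group therefore stands on C2, an atom that keeps all its neighbours, and C2 is next to C3, the carbon that loses O8.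

What should such a swap do? The forecaster reasoned that an aryl ring on C2 would help by delocalizing the developing pi character there. It expected the 4-(trifluoromethyl)phenyl group, with no ortho substituents, to approach coplanarity and conjugate with the forming diene. The forecaster argued that the ortho fluorines of the pentafluorophenyl group would twist that ring out of the plane, and that its stronger inductive withdrawal would stiffen the breaking carbon-oxygen bond. The forecaster concluded that the pentafluorophenyl member would have the higher barrier. The forecaster judged that the ring would act as a spectator and would keep the gap in bounds.

Energies are given in electronic energy at ωB97M-V/def2-TZVP//B3LYP-D3(BJ)/def2-SVP in the gas phase, unless something else is named, and a barrier is counted from the reactant at its lowest located minimum. On the order of the two members, the blind forecast that the 4-(trifluoromethyl)phenyl member would have the lower barrier holds: the barrier in electronic energy above the reactant at its lowest located minimum at ωB97M-V/def2-TZVP//B3LYP-D3(BJ)/def2-SVP in the gas phase for the 4-(trifluoromethyl)phenyl member, 23.0 kcal/mol, is lower than that for the pentafluorophenyl member, 24.9 kcal/mol. The blind forecast of 1.5 kcal/mol for the gap by which the 4-(trifluoromethyl)phenyl member would lie below the other, both barriers taken in electronic energy above the reactant at its lowest located minimum at ωB97M-V/def2-TZVP//B3LYP-D3(BJ)/def2-SVP in the gas phase, came out 0.4 kcal/mol too small, which counts as a hit.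

What does the swap on C2 do to the barrier, stated member against member? The barrier in electronic energy above the reactant at its lowest located minimum at ωB97M-V/def2-TZVP//B3LYP-D3(BJ)/def2-SVP in the gas phase of the 4-(trifluoromethyl)phenyl member lies 1.9 kcal/mol below that of the pentafluorophenyl member.

A barrier alone says nothing about the bonds, and the transition states have to be looked at next. By bond order is meant the Wiberg bond order in the IAO basis, at B3LYP-D3(BJ)/def2-SVP. The aryl ring stands beside C3. The bond to ask about next is C3-O8, then C7-S5, and then how evenly the two go. The two members are about the same in the mean share of their change in bond order that the two breaking bonds have made, the share of its change in bond order that C7-S5 has made, the share of its change in bond order that C3-O8 has made and the synchronicity, all at the transition state.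

Where on the path does the saddle point lie in each member? The transition state is central in both members.

And where does the step end? The reaction energy in electronic energy between the separate, relaxed molecules of the two sides at ωB97M-V/def2-TZVP//B3LYP-D3(BJ)/def2-SVP in the gas phase for the pentafluorophenyl member, 10.6 kcal/mol, and that for the 4-(trifluoromethyl)phenyl member, 10.2 kcal/mol, are about the same.

One question remains for a sceptic: what do the barriers look like at the level of the geometries? The barrier in electronic energy above the reactant at its lowest located minimum at B3LYP-D3(BJ)/def2-SVP in the gas phase for the 4-(trifluoromethyl)phenyl member, 17.9 kcal/mol, is lower than that for the pentafluorophenyl member, 20.5 kcal/mol.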